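Can you walk me through what happens in `C1[NH+:7](CCC1)[C@@](OCC(F)(F)F)([O-:5])[C@@H](C(C)(C)SN=O)NC(=O)C.c1[c:2](=[O:10])[nH:6]ccc1>>C(C(F)(F)F)O[C@@]([N:7]1CCCC1)([C@H](NC(C)=O)C(C)(C)SN=O)[OH:5].[OH:10][c:2]1cccc[n:6]1`, where the substrate meets the pyridone, how high the barrier is and what the transition state looks like?

Seeing these structures, the forecaster thought that charges side by side on O5 and N7 would be very poorly stabilised. The drawing shows a proton relay via 2-pyridone which converts a zwitterionic tetrahedral adduct into the neutral one.

Let us read the drawing slowly. The substrate carries a negative charge on O5 and a positive charge on N7, and N7 is the nitrogen of a five-membered ring that also bears H7. The carbon holding O5 and N7 bears a trifluoroethoxy group as well. In the pyridone, H6 sits on the ring nitrogen N6, and O10 stands on C2. Two bonds form, O5-H6 and H7-O10, and two bonds break, N7-H7 and N6-H6. In the products O5 bears the former H6, O10 bears the former H7, and the charges are gone.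

Now the reasoning, one thought at a time. The forecaster reasoned that the trifluoroethoxy group should temper the alkoxide only somewhat. O5 should remain a strong base, and N7 should remain a strong acid. The forecaster pictured O5 pulling hard on H6 even in the reactants. Only light hydrogens should move, and the heavy atoms should need little reorganisation. The barrier was therefore expected to be low.

For the lengths, the forecaster argued that the alkoxide would be the most powerful driving partner. H6 should move first, and the pyridone ring should then become pyridonate-like. Only then would O10 be basic enough to strip H7 from N7. At the saddle point, H6 was expected to lie nearer O5 than N6. The oxygen-hydrogen distance should be only slightly beyond a normal hydroxyl bond, and N6-H6 should be clearly stretched.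

With those thoughts on the table, let us turn to the calculation. Counting starts at the path's first minimum, in gas-phase free energy (Grimme's treatment of low modes, 298 K, 1 atm), unless said otherwise; in that minimum the molecules form a single complex. The source of both geometries and energies is OrbMol v2, a neural network potential.

The energy comes before the geometry. This step has a barrier that comes to 1.5 kcal/mol. The blind guess of 3.0 kcal/mol for the barrier lay 1.5 kcal/mol too high. For the step as a whole, the calculation arrives at a reaction energy that comes to -1.1 kcal/mol between the two end minima, where the products stay together as one complex. The barrier rests on one starting conformer.

Next come the atoms themselves, and H7 is the simpler hydrogen to describe. On the nitrogen side, the reactant has an N7-H7 length of 1.04 Å at the reactant end of the path, and the saddle point has N7-H7 measuring 1.10 Å in the transition structure. On the oxygen side, the saddle point shows an H7-O10 separation of 1.48 Å in the transition state, and the product shows H7-O10 measuring 1.00 Å at the path's end.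

Lengths are one measure, and bond orders are another. GFN2-xTB provided the Wiberg bond orders. For this same hydrogen, the saddle point carries a bond order of 0.69 for N7-H7 in the transition state and a bond order of 0.19 for H7-O10. In the pyridone ring, the bond between C2 and its oxygen shows a bond order of 1.37 for O10-C2.

That leaves H6, the hydrogen at the centre of the forecast. Take its oxygen side here: the optimised saddle point has O5-H6 measuring 1.15 Å in the transition structure. The forecast of 1.12 Å for O5-H6 was 0.03 Å too short. The product has O5-H6 measuring 0.99 Å at the product end. Back at the transition state, this contact carries a bond order of 0.50 for O5-H6 in the transition state, and the partner bond to nitrogen carries a bond order of 0.37 for N6-H6.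

Finally, the nitrogen side of H6 in terms of distance. The reactant has N6-H6 measuring 1.05 Å at the path's start, and the saddle point has N6-H6 at 1.35 Å at the saddle. The guess of 1.40 Å for N6-H6 was 0.05 Å too long. The potential stands in for ωB97M-V/def2-TZVPD. To agree with DFT on similar steps, the energy of the saddle point was lowered by three tenths of a kcal/mol.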